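`C[Si](C)(C)/[CH:5]=[CH:2]/[CH2:9][SiH3:8]`

One bond has to be made and one has to be broken: Si8-C5 forms and Si8-C9 breaks. The step as drawn is `C[Si](C)(C)/[CH:5]=[CH:2]/[CH2:9][SiH3:8]>>C[Si](C)(C)[C@@H:5]([CH:2]=[CH2:9])[SiH3:8]`. As drawn, from left to right, this step is a 1,3-silyl shift of an allylsilane. In the reactant, C5 carries the trimethylsilyl group and a hydrogen and is joined to C2 by a double bond; C2 is joined on its other side to C9, a methylene carbon that holds the silyl group through Si8. In the product, Si8 sits on C5, which now bears both silicon groups, a hydrogen and C2, four different substituents, and C9 is the terminal methylene end of a vinyl group. The chain C9, C2, C5 stays intact. The double bond changes place as the silicon does: C2-C5 drops to a single bond, and C9-C2 rises to a double bond. Si8 keeps its three hydrogens on both sides of the arrow, and the trimethylsilyl group stays on C5. What has to be followed, then, is one silicon atom travelling from C9 to C5 across the chain.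

The bonds at Si8 are the place to start. Unless something else is named, an energy here is an electronic energy at B3LYP-D3(BJ)/def2-SVP in the gas phase, and a barrier is counted from the minimum at the reactant end of the path. By bond order is meant the Wiberg bond order in the IAO basis. At Si8, the two bonds to read are Si8-C5 and Si8-C9: 2% into the stretch of the path in which the bonds change, the electronic energy at B3LYP-D3(BJ)/def2-SVP in the gas phase stands at 19.0 kcal/mol above the minimum at the reactant end of the path; Si8-C5 is 2.77 Å long (bond order 0.05), Si8-C9 is 1.94 Å long (0.83).

Where does the transition state lie on the way of Si8 from C9 to C5? The transition state lies at 48% of the stretch of the path in which the bonds change. How high is the climb for this passage of Si8? The climb for Si8 comes out as a barrier of 48.1 kcal/mol in electronic energy above the minimum at the reactant end of the path at B3LYP-D3(BJ)/def2-SVP in the gas phase. Beside it, for the same shift of Si8, stands a barrier of 46.1 kcal/mol in electronic energy above the minimum at the reactant end of the path at ωB97M-V/def2-TZVP//B3LYP-D3(BJ)/def2-SVP in the gas phase. How far have Si8-C5 and Si8-C9 come at the transition state? The two forming and breaking bonds have made 50% of their change in bond order at the transition state, on average: by that measure (under 40% early, over 60% late) it is central; where it lies on the way, in per cent of the stretch, is another measure. The path runs in one stage.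

The same two bonds at Si8 are the ones to read again: 51% into the stretch of the path in which the bonds change, the electronic energy at B3LYP-D3(BJ)/def2-SVP in the gas phase stands at 47.9 kcal/mol above the minimum at the reactant end of the path; Si8-C5 is 2.32 Å long (bond order 0.30), Si8-C9 is 2.37 Å long (0.22). The point at 51% of that stretch is not the path's end: its energy stands 48.6 kcal/mol above the minimum at the product end of the path. The step has a reaction energy of -0.7 kcal/mol in electronic energy between the minima at the two ends of the path at B3LYP-D3(BJ)/def2-SVP in the gas phase.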